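`O=[C:9]1[CH2:6][C@:4](c2ccoc2)(C(F)(F)F)[O:1]1`

Look first at C4: it carries a furan ring and a trifluoromethyl group, and it is bonded to O1 and to the methylene C6. C6 links C4 to the carbonyl carbon C9. O1 bridges C4 and C9, and the drawn ring has four members. Here is the step you will follow: `O=[C:9]1[CH2:6][C@:4](c2ccoc2)(C(F)(F)F)[O:1]1>>O=[C:9]=[O:1].FC(F)(F)[C:4](c1ccoc1)=[CH2:6]`.

As drawn, from left to right, this step is a loss of carbon dioxide from a beta-lactone ([2+2] cycloreversion to an alkene).

Which bonds change? C6-C9 breaks, C4-O1 breaks, C6-C4 rises to a double bond and O1-C9 rises to a double bond.

What would you expect from these structures? The forecaster reasoned that C4-O1 would stretch ahead of C6-C9. It reasoned that C4 would build cationic character and that O1 would carry negative charge. The furan ring should donate into that cation and ease the climb, and the trifluoromethyl group should withdraw and make it harder. The forecaster judged that the two effects would partly cancel. For the overall balance, the forecaster expected the opened ring and the new carbon dioxide to make the step exothermic. Conjugation of the alkene with the furan ring should add a little, and the trifluoromethyl group on an alkene carbon should take a little away.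

Now for the numbers. First the ground rules: the level is ωB97M-V/def2-TZVP//B3LYP-D3(BJ)/def2-SVP in the gas phase and the energies are given in electronic energy, unless something else is named; a barrier is counted from the reactant at its lowest located minimum.

How high is the climb? You face a 41.8 kcal/mol barrier in electronic energy above the reactant at its lowest located minimum at ωB97M-V/def2-TZVP//B3LYP-D3(BJ)/def2-SVP in the gas phase. The blind forecast of 40.0 kcal/mol for the barrier in electronic energy above the reactant at its lowest located minimum at ωB97M-V/def2-TZVP//B3LYP-D3(BJ)/def2-SVP in the gas phase lies 1.8 kcal/mol under the calculated value and counts as a hit.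

Zero-point energy is the vibrational energy a molecule keeps even at absolute zero. Counting it in, you have a 39.6 kcal/mol barrier in electronic energy with zero-point energy above the reactant at its lowest located minimum at ωB97M-V/def2-TZVP//B3LYP-D3(BJ)/def2-SVP in the gas phase. The next rung of the ladder brings a 39.9 kcal/mol barrier in enthalpy above the reactant at its lowest located minimum at ωB97M-V/def2-TZVP//B3LYP-D3(BJ)/def2-SVP in the gas phase. The rung after that brings a 39.2 kcal/mol barrier in free energy (harmonic, 1 atm) above the reactant at its lowest located minimum at ωB97M-V/def2-TZVP//B3LYP-D3(BJ)/def2-SVP in the gas phase. Change the treatment of the low modes and you have a 39.3 kcal/mol barrier in free energy (low modes after Grimme, 1 atm) above the reactant at its lowest located minimum at ωB97M-V/def2-TZVP//B3LYP-D3(BJ)/def2-SVP in the gas phase.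

And the standard state? The harmonic treatment gives a 39.2 kcal/mol barrier in free energy (harmonic, 1 M) above the reactant at its lowest located minimum at ωB97M-V/def2-TZVP//B3LYP-D3(BJ)/def2-SVP in the gas phase. The treatment after Grimme gives a 39.3 kcal/mol barrier in free energy (low modes after Grimme, 1 M) above the reactant at its lowest located minimum at ωB97M-V/def2-TZVP//B3LYP-D3(BJ)/def2-SVP in the gas phase.

Where does the step lead? The first figure to note is a -14.7 kcal/mol reaction energy in electronic energy between the minima at the two ends of the path at ωB97M-V/def2-TZVP//B3LYP-D3(BJ)/def2-SVP in the gas phase. A second figure for the same two ends is a -17.4 kcal/mol reaction energy in electronic energy between the minima at the two ends of the path at B3LYP-D3(BJ)/def2-SVP in the gas phase. The third figure is a -10.5 kcal/mol reaction energy in electronic energy between the separate, relaxed molecules of the two sides at ωB97M-V/def2-TZVP//B3LYP-D3(BJ)/def2-SVP in the gas phase. On the energy of the whole reaction, the blind forecast of -15.0 kcal/mol for the reaction energy in electronic energy between the separate, relaxed molecules of the two sides at ωB97M-V/def2-TZVP//B3LYP-D3(BJ)/def2-SVP in the gas phase lies 4.5 kcal/mol under the calculated value.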